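`O=C1C=C(Cl)C(=O)[CH:5]=[CH:8]1.C[C:3](=[O:7])[O:6][OH:1]>>O=C1C=C(Cl)C(=O)[C@H:5]2[C@@H:8]1[O:1]2.C[C:3]([OH:7])=[O:6]`

`O=C1C=C(Cl)C(=O)[CH:5]=[CH:8]1.FC(F)(F)[C:3](=[O:7])[O:6][OH:1]>>O=C1C=C(Cl)C(=O)[C@H:5]2[C@@H:8]1[O:1]2.FC(F)(F)[C:3]([OH:7])=[O:6]`

The pair shown is made of two reactions of a single class: from left to right as drawn, an epoxidation of an alkene by a peracid (the Prilezhaev reaction) each time.

Both members start from the same ring partner: a six-membered carbon ring with two ketone groups and one chlorine atom. Both also end with the same ring product, in which a three-membered ring of two carbons and one oxygen, the epoxide, is fused to that six-membered ring. On the left-hand side, the ring partner carries the double bond C8-C5, and beside it stands the peracid of each member. In that peracid, C3 is double-bonded to O7 and single-bonded to O6; O6 carries O1, and O1 carries H1. On the right-hand side, the ring product stands beside the carboxylic acid of each member.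

The bonds change in the same way in both reactions. C8-O1 and C5-O1 form and close the epoxide, and H1-O7 forms. O1-O6 breaks, and O1-H1 breaks. C8-C5 drops to a single bond, C3-O7 drops to a single bond, and O6-C3 rises to a double bond.

The one group that is changed is the group on C3: a methyl group in the methyl member, a trifluoromethyl group in the trifluoromethyl member. On the left-hand side, it sits directly on C3, an atom whose bonds change, and next to O6 and O7. On the right-hand side, it sits on C3 of the carboxylic acid, a separate molecule from the one holding C5, C8 and O1.

Only the level changes; the reaction energies stay electronic and in the gas phase; which member has the lower, that is the more negative, reaction energy is said only for differences above 1.0 kcal/mol; a reaction energy is, for both members, the difference between the separate, relaxed molecules of the two sides, left-hand side subtracted from right-hand side; structures are not part of the comparison: reactants and products are those optimised at B3LYP-D3(BJ)/def2-SVP for both levels.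

The methyl member has a reaction energy of -40.3 kcal/mol at B3LYP-D3(BJ)/def2-SVP, the trifluoromethyl member one of -43.8 kcal/mol; the trifluoromethyl member's reaction energy is the lower of the two, by 3.5 kcal/mol.

The reaction energies at B3LYP-D3(BJ)/def2-TZVP are -38.0 kcal/mol (the methyl member) and -41.4 kcal/mol (the trifluoromethyl member); the two differ by 3.4 kcal/mol, with the trifluoromethyl member the lower.

On paper, the trifluoromethyl member's reaction forwards and the methyl member's backwards add up to an exchange, whose energy is the trifluoromethyl member's reaction energy less the methyl member's.

The methyl member's reaction energy shifts by +2.3 kcal/mol between B3LYP-D3(BJ)/def2-SVP and B3LYP-D3(BJ)/def2-TZVP; the trifluoromethyl member's shifts by +2.4 kcal/mol; the difference between the two changes by 0.1 kcal/mol, from -3.5 kcal/mol to -3.4 kcal/mol.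

From 412 reactions of this class 570 pairs were formed and counted: by size, reaction energies shift by 2.9 kcal/mol in the median and differences change by 0.2 kcal/mol; eight in ten differences change by no more than 0.5 kcal/mol; ranking is possible at B3LYP-D3(BJ)/def2-SVP for 314 pairs: at B3LYP-D3(BJ)/def2-TZVP the ranking comes out the same in 302, opposite in none, too close to call in 12; that count includes this pair.

In the case of one more pair from this class, the difference at B3LYP-D3(BJ)/def2-SVP serves as the estimate at B3LYP-D3(BJ)/def2-TZVP, to within 0.5 kcal/mol eight times out of ten; in 302 of the 314 ranked pairs the lower member stays the same; one reaction energy alone shifts by 2.9 kcal/mol in the median, at least double the 0.2 kcal/mol of a difference; whether either level is right in itself, these counts do not say.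

Carried over unchanged, this pair's difference would be off by 0.1 kcal/mol, within the 0.5 kcal/mol allowed; the trifluoromethyl member stays the lower member, at B3LYP-D3(BJ)/def2-SVP and at B3LYP-D3(BJ)/def2-TZVP.

How often such an estimate holds was counted on some computed cases of the class; for further cases it may hold less often.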